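`C[CH:1]1[CH2:5][C:8](C)(C)[C:4]1(O)O`

Two hydroxyl groups sit on C4, and two methyl groups sit on its neighbour C8. The other neighbour of C4 is C1, which bears one methyl group and one hydrogen. The reaction as drawn is `C[CH:1]1[CH2:5][C:8](C)(C)[C:4]1(O)O>>C[CH:1]=[C:4](O)O.C[C:8](C)=[CH2:5]`.

A class here gathers steps in which the same bonds change; in this step two carbon-carbon bonds break and two carbon-carbon single bonds become double bonds; its fellow members are steps that start from one molecule, from two public data sets, recomputed here. The sorting looks at the changing bonds and at which of them share an atom, at nothing beyond in the molecule; the members hold up to 10 non-hydrogen atoms.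

What does the reactant look like? The molecule `C[CH:1]1[CH2:5][C:8](C)(C)[C:4]1(O)O` is a four-membered carbon ring. C5 is a methylene group that links C1 to C8, and C4 links C8 back to C1.

Which bonds are lost? C4-C8 breaks, and C1-C5 breaks. These two ring bonds stand opposite each other and share no atom.

What is new? C4-C1 rises to a double bond in `C[CH:1]=[C:4](O)O`, an alkene whose C4 bears two hydroxyl groups and whose C1 bears a methyl group and a hydrogen. C8-C5 rises to a double bond in `[CH2:5]=[C:8](C)C`, an alkene with two methyl groups on C8 and a methylene end at C5.

What shape do the reacting atoms take at the saddle point? There C1, C5, C8 and C4 form a ring of four atoms.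

In this class one molecule passes through the saddle point; level, geometries and harmonic frequencies: B3LYP-D3(BJ)/def2-SVP, gas phase; both barriers count from the minimum at the reactant end of the path. Zero-point energy is what a molecule's vibrations keep at absolute zero; a barrier takes in its change from starting point to saddle point. The electronic barrier of this step, 85.4 kcal/mol, becomes 80.9 kcal/mol with zero-point energy: the correction amounts to -4.5 kcal/mol. 63 steps of the class are counted: their median correction is -3.1 kcal/mol, and four of five run from -4.4 kcal/mol to -2.0 kcal/mol; this step's correction lies under that range. For a further step of the class: its electronic barrier less 3.1 kcal/mol, margin 1.3 kcal/mol: enough in at least four of five counted steps. Checked on this step itself: 82.3 kcal/mol from the rule, 80.9 kcal/mol from the calculation, a distance of 1.4 kcal/mol, outside the margin. This step's electronic barrier is better taken from ωB97M-V/def2-TZVP, which on the same geometries gives 93.5 kcal/mol.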